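`[H]/N=[CH:3]\[NH:8][C:2](O)=[C:4](C)C`

Notes to self on the shift of C3 from nitrogen to carbon in `[H]/N=C\NC(O)=C(C)C`. What the forecaster had in front of it: the two drawn structures, the list of bonds that change, the level and the medium. What it lacked: every number of the calculation, whether energy, length or bond order.

The labelled reaction is `[H]/N=[CH:3]\[NH:8][C:2](O)=[C:4](C)C>>[H]/N=[CH:3]\[C:4](C)(C)/[C:2](O)=[N:8]/[H]`. Reading it off the drawing: C3 is the imine carbon, and in the reactant it hangs on N8. N8 is bonded to C2, which carries the hydroxyl group, and C2 is double-bonded to C4, which carries two methyl groups. In the product `[H]/N=[CH:3]\[C:4](C)(C)/[C:2](O)=[N:8]/[H]` C3 sits on C4. So C4-C3 forms and N8-C3 breaks. Along with that, N8-C2 rises to a double bond and C2-C4 drops to a single bond. The reacting atoms C3, N8, C2 and C4 form a ring of four atoms at the transition state.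

Now the reasoning from the structures alone. The forecaster reasoned that a direct shift of a carbon across three atoms should be intrinsically difficult, since the migrating carbon would have to bridge both ends at once. It thought that the partners would soften this somewhat. In the forecaster's view C4 should be a nucleophilic carbon, fed by the hydroxyl and amino groups next door, and C3 should be able to pass charge on to its imine nitrogen. The forecaster pictured the new bond as something like the addition of an enol carbon to an imine carbon. Even with that help it expected a high barrier. On the geometry, the forecaster argued that in so small a ring the two partial bonds to C3 could not both be long. It expected the forming bond to be somewhat longer than the breaking one, and it expected the breaking bond to be already well stretched. For the position of the saddle point the forecaster guessed central.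

On to the calculation, geometry before energy. A note on the course of the path: the path runs in one stage. For the new bond, the optimised saddle point has C4-C3 at 1.92 Å at the transition state, to be set against C4-C3 at 1.53 Å at the product end of the path. The blind forecast of 2.05 Å for C4-C3 at the transition state came out 0.13 Å too long, which counts as a hit. The bond to nitrogen starts from N8-C3 at 1.39 Å at the reactant end of the path, and the saddle point shows N8-C3 at 1.62 Å at the transition state. On that length, the forecast of 1.95 Å for N8-C3 came out 0.33 Å too long.

Next question: how far have the bonds come at the saddle point? A convention to remember here: the charges are IAO charges and the bond orders are of Wiberg's kind, in the IAO basis, at B3LYP-D3(BJ)/def2-SVP. The two bonds to C3 come out as C4-C3 with a bond order of 0.53 at the transition state and N8-C3 with a bond order of 0.70. The two bonds that only change order stand as N8-C2 with a bond order of 1.53 and C2-C4 with a bond order of 1.10. Put as progress, C4-C3 has made 55% of its change in bond order, and N8-C3 has made 39% of its change in bond order. On average the two forming and breaking bonds stand at 47% of their change in bond order. As for where the saddle point lies, the blind forecast that the transition state would be central holds: the saddle point is central.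

Charges, reactant beside saddle point for each atom. The migrating carbon is C3 with a charge of 0.13 e at the reactant end of the path and C3 with a charge of 0.12 e at the transition state. The nitrogen it leaves is N8 with a charge of -0.32 e at the reactant end of the path and N8 with a charge of -0.31 e at the transition state. The carbon it goes to is C4 with a charge of -0.10 e at the reactant end of the path and C4 with a charge of -0.12 e at the transition state.

Finally the energies. Convention for these: unless something else is named, an energy here is an electronic energy at ωB97M-V/def2-TZVP on geometries from B3LYP-D3(BJ)/def2-SVP in the gas phase, and a barrier is counted from the minimum at the reactant end of the path. Between the two ends, the calculation finds a reaction energy in electronic energy between the minima at the two ends of the path at ωB97M-V/def2-TZVP//B3LYP-D3(BJ)/def2-SVP in the gas phase that comes to -3.7 kcal/mol. How high is the climb? The geometry level itself has a barrier in electronic energy above the minimum at the reactant end of the path at B3LYP-D3(BJ)/def2-SVP in the gas phase that comes to 55.2 kcal/mol. A second functional on the same geometries yields a barrier in electronic energy above the minimum at the reactant end of the path at M06-2X/def2-TZVP//B3LYP-D3(BJ)/def2-SVP in the gas phase that comes to 56.0 kcal/mol. The reference value for these notes is a barrier in electronic energy above the minimum at the reactant end of the path at ωB97M-V/def2-TZVP//B3LYP-D3(BJ)/def2-SVP in the gas phase that comes to 54.4 kcal/mol. The blind forecast of 42.0 kcal/mol for the barrier in electronic energy above the minimum at the reactant end of the path at ωB97M-V/def2-TZVP//B3LYP-D3(BJ)/def2-SVP in the gas phase came out 12.4 kcal/mol too low.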